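A: Here is the step as drawn: `O=[N+]([O-])c1cccc([C:9]([CH2:4][O:5][CH:2]=[CH2:1])=[CH2:8])c1>>O=[N+]([O-])c1cccc([C:9](=[CH2:4])[CH2:8][CH2:1][CH:2]=[O:5])c1`. C9 carries the benzene ring with its nitro group, which stands meta to C9 on that ring, and C9 is bonded to both C4 and C8. O5 sits between C4 and C2, and C1 is the methylene end of the vinyl group on O5.

B: What has to change to reach the right-hand side?

A: C1-C8 forms and O5-C4 breaks. C2-O5 rises to a double bond, and C1-C2 drops to a single bond. C4-C9 rises to a double bond, and C9-C8 drops to a single bond. The nitro group and the ring carrying it stay as drawn.

B: What class of step is that?

A: The step drawn here, read from left to right, is a Claisen-type [3,3]-sigmatropic rearrangement of an allyl vinyl or allyl aryl ether, sulfide or amine.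

B: And the reacting atoms?

A: C1, C2, O5, C4, C9 and C8 make a ring of six atoms, and the calculation has a boat at the transition state.

B: Then the open questions. How high is the barrier? From where is it counted? How far does the number move with the level of theory, and with a solvent?

A: Take the convention to begin with: energies are given in electronic energy at ωB97M-V/def2-TZVP//B3LYP-D3(BJ)/def2-SVP in the gas phase and a barrier is counted from the reactant at its lowest located minimum, unless something else is named. The step faces a 34.8 kcal/mol barrier at ωB97M-V/def2-TZVP//B3LYP-D3(BJ)/def2-SVP in the gas phase, in electronic energy, above the reactant at its lowest located minimum.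

B: And counted from the minimum at the reactant end of the path?

A: That count comes to a 34.8 kcal/mol barrier at ωB97M-V/def2-TZVP//B3LYP-D3(BJ)/def2-SVP in the gas phase, in electronic energy, above the minimum at the reactant end of the path.

B: What do other levels give on the same geometries?

A: Level after level on the same structures (the saddle point and the minima on both sides, from B3LYP-D3(BJ)/def2-SVP), the barrier in electronic energy above the reactant at its lowest located minimum in the gas phase reads 29.4 kcal/mol at B3LYP-D3(BJ)/def2-SVP, 27.9 kcal/mol at B3LYP-D3(BJ)/6-31G(d), 28.0 kcal/mol at B3LYP-D3(BJ)/def2-TZVP and 34.8 kcal/mol at ωB97M-V/def2-TZVP.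

B: And against the level of the geometries themselves?

A: From B3LYP-D3(BJ)/def2-SVP to B3LYP-D3(BJ)/6-31G(d)//B3LYP-D3(BJ)/def2-SVP the barrier, counted from the reactant at its lowest located minimum, falls by 1.5 kcal/mol; both barriers are in electronic energy in the gas phase. For the triple-zeta basis, from B3LYP-D3(BJ)/def2-SVP to B3LYP-D3(BJ)/def2-TZVP//B3LYP-D3(BJ)/def2-SVP the barrier, counted from the reactant at its lowest located minimum, falls by 1.4 kcal/mol; both barriers are in electronic energy in the gas phase.

B: Now a solvent around the molecule. What about the polar one?

A: Going from the gas phase to a conductor-like polarizable continuum model of acetonitrile at B3LYP-D3(BJ)/def2-SVP, in electronic energy, moves the barrier, counted from the reactant at its lowest located minimum, by 0.7 kcal/mol: the two values count as about the same. Then the other model of that solvent: going from the gas phase to the SMD (solvation model based on density) continuum model of acetonitrile at B3LYP-D3(BJ)/def2-SVP, in electronic energy, moves the barrier, counted from the reactant at its lowest located minimum, by 0.9 kcal/mol: the two values count as about the same.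

B: And the second solvent?

A: Going from the gas phase to a conductor-like polarizable continuum model of toluene at B3LYP-D3(BJ)/def2-SVP, in electronic energy, moves the barrier, counted from the reactant at its lowest located minimum, by 0.4 kcal/mol: the two values count as about the same. Then its other model: going from the gas phase to the SMD (solvation model based on density) continuum model of toluene at B3LYP-D3(BJ)/def2-SVP, in electronic energy, moves the barrier, counted from the reactant at its lowest located minimum, by 0.8 kcal/mol: the two values count as about the same.

B: Where does the step lead?

A: The step has a reaction energy of -16.1 kcal/mol at B3LYP-D3(BJ)/def2-SVP in the gas phase, in electronic energy, between the minima at the two ends of the path. The path carries a reaction energy of -17.0 kcal/mol at ωB97M-V/def2-TZVP//B3LYP-D3(BJ)/def2-SVP in the gas phase, in electronic energy, between the minima at the two ends of the path.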